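I have this step, `O=[c:9]1[o:3][c:7](-c2cc(F)cc(F)c2)[n:8][s:4]1>>O=[C:9]=[O:3].Fc1cc(F)cc([C:7]#[N+:8][S-:4])c1`: which bonds have to change, and what does its barrier come to?

C7-O3 and S4-C9 are the two bonds that have to break. The step drawn here, read from left to right, is a loss of carbon dioxide from a 1,3,4-oxathiazol-2-one to a nitrile sulfide. Start with the reactant, `O=[c:9]1[o:3][c:7](-c2cc(F)cc(F)c2)[n:8][s:4]1`, which holds a five-membered ring. Walking round that ring, you pass C9, O3, C7, N8 and S4, and S4 closes back onto C9. C9 is a carbonyl carbon: it has a doubly bonded oxygen outside the ring, an oxygen that carries no label, and its two ring neighbours are O3 and S4. C7 has O3 and N8 as its ring neighbours, and outside the ring it carries a phenyl group. That phenyl group bears two fluorine atoms, each meta to the ring carbon joined to C7, and none of its bonds is on the list of changes. N8 and S4 carry no substituent at all, and no atom of the reactant has a formal charge.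

Now cut the ring at the two bonds named above. The cuts separate it into two fragments, and no bond forms between atoms that were apart. One fragment holds O3, C9 and the unlabelled oxygen. The other holds C7, N8 and S4 with the aryl group, and the bond between the nitrogen and the sulfur stays in place as drawn.

In the smaller fragment, C9-O3 rises to a double bond, and C9 now bears two doubly bonded oxygens and nothing else: this is carbon dioxide, `O=C=O`. In the other fragment, C7-N8 rises to a triple bond, N8 bears a formal positive charge, and S4 is a terminal atom with a formal negative charge: this is the nitrile sulfide, `Fc1cc(F)cc(C#[N+][S-])c1`.

Counted from the reactant at its lowest located minimum; in this class one molecule passes through the saddle point; all at B3LYP-D3(BJ)/def2-SVP, geometries and harmonic frequencies too, as an ideal gas at 298.15 K and 1 atm. The Gibbs free energy of activation is the electronic barrier plus the changes in zero-point energy and thermal enthalpy, plus the entropy term, which is minus the temperature times the change in entropy. The barrier goes from 35.1 kcal/mol in electronic energy to 31.8 kcal/mol in free energy: by -3.3 kcal/mol. One molecule keeps its translation and nearly all its rotation: the entropy term alone comes to -1.7 kcal/mol. 197 reactions of the class are counted: their median correction is -3.4 kcal/mol, and four of five run from -4.0 kcal/mol to -2.9 kcal/mol; here it lies inside that range. Taking 3.4 kcal/mol off the electronic barrier of each of these reactions gave the one in free energy to within 0.6 kcal/mol in at least four cases in five: the margin to keep. 35.1 kcal/mol less 3.4 kcal/mol leaves 31.7 kcal/mol; computed: 31.8 kcal/mol; the gap, 0.1 kcal/mol, lies inside the margin. On the same geometries the more reliable ωB97M-V/def2-TZVP gives this step an electronic barrier of 43.3 kcal/mol.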